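Exam question: what changes, bond by bond, in the step `FC(c1cccc2c1nc([CH:6]=[CH2:1])c(C(Nc1nccs1)=O)c2O)(F)F.C[C:9](C)C>>c1c2c(c(cc1)C(F)(F)F)nc(c(C(Nc1nccs1)=O)c2O)[CH:6][CH2:1][C:9](C)(C)C`?

C1 is the terminal methylene carbon of the vinyl group of the substrate and carries two hydrogens. C6, its neighbour, carries one hydrogen and is bonded to a ring carbon that stands between the ring nitrogen and the ring carbon bearing the amide group. C9 is the radical centre of the tert-butyl radical and carries three methyl groups. Elsewhere, the fused ring system bears a hydroxy group and a trifluoromethyl group. The amide nitrogen bears a ring of five atoms with nitrogen and sulfur in it.

The drawing shows an addition of a carbon radical at the unsubstituted end of a vinyl arene. As drawn, C1-C9 forms, C1-C6 turns into a single bond, and no bond breaks; in the product the radical centre is C6.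

Two questions arise from the drawing: how far apart are C1 and C9 in the transition structure, and how long is C1-C6 there? The optimised structures have C1-C9 of length 2.40 Å at the saddle and C1-C9 at 1.55 Å in the path's last minimum. For the double bond of the substrate they have a C1-C6 length of 1.33 Å at the path's reactant end, C1-C6 at 1.35 Å at the transition state and C1-C6 at 1.48 Å at the product end of the path.

What remains is the energy: what is the barrier, and how does the product side compare with the reactant side? For the energies, gas-phase electronic energy is meant, counted from the complex of both partners. The source of geometries and energies is OrbMol v2, a neural network potential. The computation yields a barrier of 4.9 kcal/mol. For the step as a whole, it gives a reaction energy of -26.8 kcal/mol, from start to end of the path. The start is one located arrangement of the partners, in one conformer, which need not be the lowest. The potential mimics ωB97M-V/def2-TZVPD.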